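Let us put the two structures on the board and simply read them. The ring compound is `C=C1C[C:9](=O)[C:8]1=O`, a four-membered carbon ring. Two neighbouring ring carbons, C8 and C9, each carry a carbonyl oxygen. C8 is attached to the ring carbon that bears the exocyclic methylene group. C9 is attached to the ring methylene carbon. The partner is dihydrogen, `[H][H]`. The product is the open chain `C=C(C[CH:9]=O)[CH:8]=O`, with an aldehyde group at each of the labelled carbons. Two bonds break, Ha-Hb and C8-C9, and two bonds form, C8-Ha and C9-Hb. The reacting atoms form a ring of four atoms at the transition state.

What would one expect from the drawing alone? The forecaster reasoned that splitting dihydrogen while cleaving a carbon-carbon bond in one four-centre arrangement should be intrinsically costly. It reasoned that the bond between two carbonyl carbons should be weak, and that opening the small ring should give relief. Weighing these against each other, the forecaster expected a very costly barrier all the same. The forecaster thought the two carbonyl carbons would differ: C8 should share developing negative charge with the neighbouring alkene, while C9 should be the more electrophilic one. It expected the hydride-like hydrogen to engage C9 first, and it expected the proton-like hydrogen to reach C8 somewhat afterwards. From this the forecaster pictured a path with one transition state that would run in two recognisable stages. The forecaster argued that a step releasing energy yet intrinsically difficult should have its transition state roughly midway.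

Now we walk the path, and we need our conventions on the board: the level is B3LYP-D3(BJ)/def2-SVP in the gas phase and the energies are given in electronic energy, unless something else is named; a barrier is counted from the complex of the two partners. For the bookkeeping of the bonds, charges are IAO charges and bond orders are Wiberg bond orders in the IAO basis.

We stop at a point on the way to the top and look at the four atoms, asking how long the ring bond is and where the dihydrogen stands: at 26% of the stretch of the path in which the bonds change the electronic energy at B3LYP-D3(BJ)/def2-SVP in the gas phase is 20.9 kcal/mol above the complex of the two partners, with C8-Ha at 2.24 Å (bond order 0.01), C9-Hb at 2.31 Å (0.02), Ha-Hb at 0.78 Å (0.93), C8-C9 at 1.95 Å (0.61).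

Next we ask where the top of the path lies: the transition state lies at 64% of the stretch of the path in which the bonds change. For the height, the calculation gives a barrier in electronic energy above the complex of the two partners at B3LYP-D3(BJ)/def2-SVP in the gas phase that comes to 57.2 kcal/mol. Beside it, on the same geometry, stands a barrier in electronic energy above the complex of the two partners at ωB97M-V/def2-TZVP//B3LYP-D3(BJ)/def2-SVP in the gas phase that comes to 63.0 kcal/mol. On the height, then: the blind forecast of 70.0 kcal/mol for the barrier in electronic energy above the complex of the two partners at B3LYP-D3(BJ)/def2-SVP in the gas phase was 12.8 kcal/mol too high. As for the location of the top, the blind forecast that the transition state would be central holds: judged by how far the bond changes have come, the transition state is central.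

What do the four bonds look like there? Among the pairs that can be compared, at the transition state, C8-C9 is further along than C8-Ha, and Ha-Hb is further along than C9-Hb at the transition state.

We move on beyond the top and look at the two new bonds to hydrogen and at what remains between the two hydrogens: at 73% of the stretch of the path in which the bonds change the electronic energy at B3LYP-D3(BJ)/def2-SVP in the gas phase is 47.2 kcal/mol above the complex of the two partners, with C8-Ha at 1.40 Å (bond order 0.43), C9-Hb at 1.42 Å (0.58), Ha-Hb at 1.23 Å (0.10), C8-C9 at 2.13 Å (0.19).

That leaves the two questions about how the changes are spread over the path. The blind forecast that the path would run in two stages does not hold: the path runs in one stage. Turning to the sequence of the two new bonds to hydrogen: the forecast that C9-Hb would change before C8-Ha along the path meets numbers that point both ways: the bond orders beyond the top lean for it and put C9-Hb ahead, while the lengths put C8-Ha slightly ahead, so neither bond leads by enough on every measure for a firm call.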